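`c1ccc(-[c:6]2nc[cH:9][n:7][n:3]2)cc1.C[C:2]#[C:1]Br`

C6-C2 and C9-C1 have to form. C6-N3 and N7-C9 have to break. The atoms carry these labels in the reaction as drawn: `c1ccc(-[c:6]2nc[cH:9][n:7][n:3]2)cc1.C[C:2]#[C:1]Br>>C[c:2]1[c:6](-c2ccccc2)nc[cH:9][c:1]1Br.[N:7]#[N:3]`. As drawn, from left to right, this step is a Diels-Alder reaction of a triazine or pyridazine with an alkyne in which dinitrogen leaves in the same kinetic step. From the saddle point the path followed at this level leads down to the aromatic ring and dinitrogen and passes the bicyclic adduct's geometry without stopping at a minimum. The left side holds two molecules. One is a six-membered triazine ring with three ring nitrogens: N3, N7 and an unlabelled atom. N3 and N7 are bonded to each other. C6 lies between N3 and the unlabelled nitrogen and bears a phenyl group. C9 lies between N7 and an unlabelled ring carbon and bears a hydrogen. The other molecule is an alkyne in which C2 and C1 are joined by a triple bond; C2 bears a methyl group and C1 bears a bromine atom. On the right, C6-C2 and C9-C1 are the new bonds: the phenyl-bearing carbon is bonded to the methyl-bearing carbon, and the hydrogen-bearing carbon to the bromine-bearing carbon. C6-N3 and N7-C9 are gone. The six-membered ring of the product is a pyridine, built from C6, C2, C1, C9, the unlabelled ring carbon and the unlabelled nitrogen, which is its one ring nitrogen. The C2-C1 bond, triple in the alkyne, is a ring bond of the pyridine. N3 and N7 make up the other product, dinitrogen, two atoms joined by a triple bond. Both levels are run on one set of geometries, from B3LYP-D3(BJ)/def2-SVP; reaction energies are differences between the separate, relaxed molecules of the two sides; all energies are electronic energies in the gas phase. This step's reaction energy is -98.9 kcal/mol at M06-2X/def2-TZVP and -101.1 kcal/mol at ωB97M-V/def2-TZVP, a shift of -2.2 kcal/mol. Over 156 counted steps of this class, shifts run from -2.0 kcal/mol to -0.8 kcal/mol in eight cases of ten, with a median of -1.3 kcal/mol; among those counted, this step lies under that span. For a further step of this class, the estimate of the reaction energy at ωB97M-V/def2-TZVP is the value at M06-2X/def2-TZVP less 1.3 kcal/mol; 0.7 kcal/mol is the margin, that span's farthest reach from its median; what the margin covers is the shift's spread among the counted steps, not the error of either level. This step by the rule: -98.9 kcal/mol less 1.3 kcal/mol comes to -100.2 kcal/mol; the calculation at ωB97M-V/def2-TZVP has -101.1 kcal/mol; the two values lie 0.9 kcal/mol apart, outside the margin.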